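`[H]/N=[C:2](/C)[O:5][CH:6]1C[NH:7]1`

Notes to self, acyl-type shift with ring opening. The bonds change inside a ring of four atoms at the saddle point: C2, O5, C6 and N7. Starting structure is `[H]/N=[C:2](/C)[O:5][CH:6]1C[NH:7]1`. Here the imidate carbon C2 carries a methyl group, an imine nitrogen and O5. O5 hangs on C6, and C6 is part of a three-membered ring that also holds a methylene carbon and N7. The end structure is `[H]/N=[C:2](/C)[NH:7]C[CH:6]=[O:5]`.

Reading the change off the drawings: N7-C2 forms, so the nitrogen takes over the imidate carbon. C2-O5 breaks, which sets the oxygen free from that carbon. N7-C6 breaks, and that opens the small ring of the starting structure. C6-O5 rises to a double bond, leaving an aldehyde at the end of the chain. N7 stays attached to the methylene carbon throughout, and it keeps its hydrogen.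

All stationary points, saddle point and the minima on either side, were optimised at B3LYP-D3(BJ)/def2-SVP; every other level is a single point on those geometries. Convention for these notes: unless something else is named, an energy here is an electronic energy at B3LYP-D3(BJ)/def2-SVP in the gas phase, and a barrier is counted from the minimum at the reactant end of the path.

Questions to keep in view. How high is the barrier for this four-atom shuffle at the geometry's own level? What do the other two levels give for it? What is the share of the dispersion term?

On the barriers, the barrier in electronic energy above the minimum at the reactant end of the path in the gas phase, always with the saddle point and the minima on both sides as optimised at B3LYP-D3(BJ)/def2-SVP, comes to 43.7 kcal/mol at B3LYP-D3(BJ)/def2-SVP, 44.8 kcal/mol at B3LYP/def2-SVP and 45.5 kcal/mol at ωB97M-V/def2-TZVP.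

Reaction energies next. At the geometry's own level the calculation finds a reaction energy in electronic energy between the minima at the two ends of the path at B3LYP-D3(BJ)/def2-SVP in the gas phase that comes to -28.9 kcal/mol. Leaving the dispersion term out yields a reaction energy in electronic energy between the minima at the two ends of the path at B3LYP/def2-SVP//B3LYP-D3(BJ)/def2-SVP in the gas phase that comes to -28.6 kcal/mol. The third level has a reaction energy in electronic energy between the minima at the two ends of the path at ωB97M-V/def2-TZVP//B3LYP-D3(BJ)/def2-SVP in the gas phase that comes to -25.8 kcal/mol.

Now the shifts against the geometry's own level. For the dispersion term: at B3LYP-D3(BJ)/def2-SVP, in electronic energy, the D3(BJ) dispersion term lowers the barrier, counted from the minimum at the reactant end of the path, by 1.1 kcal/mol. For the third level: going from B3LYP-D3(BJ)/def2-SVP to ωB97M-V/def2-TZVP//B3LYP-D3(BJ)/def2-SVP, in electronic energy in the gas phase, raises the barrier, counted from the minimum at the reactant end of the path, by 1.8 kcal/mol.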